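Which bonds have to be made and broken in `C[SiH:9](C)[O:6]/[C:8](C(F)(F)F)=[CH:2]\[C:4](C1CC1)=[O:3]>>C[SiH:9](C)[O:3]/[C:4](C1CC1)=[CH:2]\[C:8](C(F)(F)F)=[O:6]`? O3-Si9 forms and O6-Si9 breaks, and the silicon with its two methyl groups and its hydrogen ends up on the other oxygen. The rest is a change of bond order along the atoms between the two oxygens: C4-C2 rises to a double bond, C8-O6 rises to a double bond, O3-C4 drops to a single bond and C2-C8 drops to a single bond. C8 carries the trifluoromethyl group and C4 the cyclopropyl ring, and both groups stay where they are. As drawn, from left to right, this step is a 1,5-shift of a silyl group between the two oxygens of a silyl enol ether of a 1,3-dicarbonyl compound.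

A barrier for this step is always a barrier at some level, and the first thing to ask is where the structures come from. The saddle point and the minima on both sides were optimised at B3LYP-D3(BJ)/def2-SVP; every other level here is a single point on those geometries. Before any energy is trusted, its terms have to be plain: the level is B3LYP-D3(BJ)/def2-SVP in the gas phase and the energies are given in electronic energy, unless something else is named; a barrier is counted from the reactant at its lowest located minimum. How far does the barrier differ from level to level, and how far does the reaction energy?

Take the basis set alone: what does B3LYP-D3(BJ)/def2-TZVP do to the barrier? In electronic energy in the gas phase, the change from B3LYP-D3(BJ)/def2-SVP to B3LYP-D3(BJ)/def2-TZVP//B3LYP-D3(BJ)/def2-SVP moves the barrier, counted from the reactant at its lowest located minimum, by 0.8 kcal/mol, which counts as about the same. Now functional and basis set both change: what of M06-2X/6-311+G(d,p)? In electronic energy in the gas phase, the change from B3LYP-D3(BJ)/def2-SVP to M06-2X/6-311+G(d,p)//B3LYP-D3(BJ)/def2-SVP raises the barrier, counted from the reactant at its lowest located minimum, by 2.8 kcal/mol. And with that functional on another basis set, M06-2X/6-31G(d)? In electronic energy in the gas phase, the change from B3LYP-D3(BJ)/def2-SVP to M06-2X/6-31G(d)//B3LYP-D3(BJ)/def2-SVP raises the barrier, counted from the reactant at its lowest located minimum, by 1.3 kcal/mol. What does PBE0-D3(BJ)/def2-TZVP do? In electronic energy in the gas phase, the change from B3LYP-D3(BJ)/def2-SVP to PBE0-D3(BJ)/def2-TZVP//B3LYP-D3(BJ)/def2-SVP lowers the barrier, counted from the reactant at its lowest located minimum, by 1.1 kcal/mol. And the one level still open? In electronic energy in the gas phase, the change from B3LYP-D3(BJ)/def2-SVP to ωB97X-D/def2-TZVP//B3LYP-D3(BJ)/def2-SVP raises the barrier, counted from the reactant at its lowest located minimum, by 1.5 kcal/mol.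

A shift leaves the height itself open. How high is the barrier at each of these levels? On the geometries optimised at B3LYP-D3(BJ)/def2-SVP, the saddle point's and those of the minima on both sides, the barrier in electronic energy above the reactant at its lowest located minimum in the gas phase comes to 8.7 kcal/mol at B3LYP-D3(BJ)/def2-SVP, 9.5 kcal/mol at B3LYP-D3(BJ)/def2-TZVP, 11.4 kcal/mol at M06-2X/6-311+G(d,p), 9.9 kcal/mol at M06-2X/6-31G(d), 7.6 kcal/mol at PBE0-D3(BJ)/def2-TZVP and 10.2 kcal/mol at ωB97X-D/def2-TZVP.

Now the two ends of the step: how do the two sides compare in energy? The calculation starts from a 0.8 kcal/mol reaction energy in electronic energy between the separate, relaxed molecules of the two sides at B3LYP-D3(BJ)/def2-SVP in the gas phase. Next comes a 0.4 kcal/mol reaction energy in electronic energy between the separate, relaxed molecules of the two sides at B3LYP-D3(BJ)/def2-TZVP//B3LYP-D3(BJ)/def2-SVP in the gas phase. Then there is a 1.6 kcal/mol reaction energy in electronic energy between the separate, relaxed molecules of the two sides at M06-2X/6-311+G(d,p)//B3LYP-D3(BJ)/def2-SVP in the gas phase. Beside it stands a 2.4 kcal/mol reaction energy in electronic energy between the separate, relaxed molecules of the two sides at M06-2X/6-31G(d)//B3LYP-D3(BJ)/def2-SVP in the gas phase. The remaining two are a 0.5 kcal/mol reaction energy in electronic energy between the separate, relaxed molecules of the two sides at PBE0-D3(BJ)/def2-TZVP//B3LYP-D3(BJ)/def2-SVP in the gas phase and a 1.3 kcal/mol reaction energy in electronic energy between the separate, relaxed molecules of the two sides at ωB97X-D/def2-TZVP//B3LYP-D3(BJ)/def2-SVP in the gas phase.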